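`C/[CH:3]=[CH:5]\[CH2:1][O:6]/[CH:7]=[CH:8]/C(N)=O`

Two bonds carry this step: C8-C3 forms and O6-C1 breaks. The starting material `C/[CH:3]=[CH:5]\[CH2:1][O:6]/[CH:7]=[CH:8]/C(N)=O` is an allyl vinyl ether. The allyl part runs C3, C5, C1, with a methyl group on C3. O6 links C1 to the vinyl part, C7 and C8, and C8 bears the primary amide group. As the drawn structures change, C7-O6 rises to a double bond and C1-C5 rises to a double bond. C8-C7 drops to a single bond and C5-C3 drops to a single bond. The product `C[C@H:3]([CH:5]=[CH2:1])[C@@H:8](C(N)=O)[CH:7]=[O:6]` is an aldehyde with a terminal vinyl group, and C3 and C8 are now neighbouring stereocentres.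

At the saddle point the reacting atoms C3, C5, C1, O6, C7 and C8 form a ring of six atoms, and the optimised structure is a chair.

How high is the climb to that chair, and how much energy comes back on the product side? And what does each number become when other levels are applied to the structures already found? For every energy below, the level is B3LYP-D3(BJ)/def2-SVP in the gas phase and the energies are given in electronic energy, unless something else is named; a barrier is counted from the reactant at its lowest located minimum.

The optimisation itself yields a barrier in electronic energy above the reactant at its lowest located minimum at B3LYP-D3(BJ)/def2-SVP in the gas phase that comes to 25.6 kcal/mol. On the product side it finds a reaction energy of -13.2 kcal/mol in electronic energy between the separate, relaxed molecules of the two sides at B3LYP-D3(BJ)/def2-SVP in the gas phase.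

What does the dispersion term contribute to the climb? With that term left out, the single points show a barrier in electronic energy above the reactant at its lowest located minimum at B3LYP/def2-SVP//B3LYP-D3(BJ)/def2-SVP in the gas phase that comes to 31.1 kcal/mol. Stated as a difference, at B3LYP-D3(BJ)/def2-SVP, in electronic energy, the D3(BJ) dispersion term lowers the barrier, counted from the reactant at its lowest located minimum, by 5.5 kcal/mol. The matching value for the whole step is a reaction energy of -9.2 kcal/mol in electronic energy between the separate, relaxed molecules of the two sides at B3LYP/def2-SVP//B3LYP-D3(BJ)/def2-SVP in the gas phase.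

Next comes the Pople-type basis set, again with the dispersion term absent. Here the chair stands at a barrier in electronic energy above the reactant at its lowest located minimum at B3LYP/6-31G(d)//B3LYP-D3(BJ)/def2-SVP in the gas phase that comes to 29.8 kcal/mol. Against the starting level, going from B3LYP-D3(BJ)/def2-SVP to B3LYP/6-31G(d)//B3LYP-D3(BJ)/def2-SVP, in electronic energy in the gas phase, raises the barrier, counted from the reactant at its lowest located minimum, by 4.2 kcal/mol.

Then the two Minnesota levels. One of them puts the saddle point at a barrier in electronic energy above the reactant at its lowest located minimum at M06-2X/6-31G(d)//B3LYP-D3(BJ)/def2-SVP in the gas phase that comes to 32.8 kcal/mol, and going from B3LYP-D3(BJ)/def2-SVP to M06-2X/6-31G(d)//B3LYP-D3(BJ)/def2-SVP, in electronic energy in the gas phase, raises the barrier, counted from the reactant at its lowest located minimum, by 7.2 kcal/mol. Its companion has a barrier in electronic energy above the reactant at its lowest located minimum at M06-2X/6-311+G(d,p)//B3LYP-D3(BJ)/def2-SVP in the gas phase that comes to 31.8 kcal/mol, and going from B3LYP-D3(BJ)/def2-SVP to M06-2X/6-311+G(d,p)//B3LYP-D3(BJ)/def2-SVP, in electronic energy in the gas phase, raises the barrier, counted from the reactant at its lowest located minimum, by 6.2 kcal/mol.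

The range-separated level closes the series with a barrier in electronic energy above the reactant at its lowest located minimum at ωB97X-D/def2-SVP//B3LYP-D3(BJ)/def2-SVP in the gas phase that comes to 33.1 kcal/mol. For this one, going from B3LYP-D3(BJ)/def2-SVP to ωB97X-D/def2-SVP//B3LYP-D3(BJ)/def2-SVP, in electronic energy in the gas phase, raises the barrier, counted from the reactant at its lowest located minimum, by 7.5 kcal/mol.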